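Which groups sit on the reacting atoms of `FC(F)(F)c1cccc(-c2cc[c:3]([N+:4]#[C-:9])cc2)c1>>FC(F)(F)c1cccc(-c2cc[c:3]([C:9]#[N:4])cc2)c1`? C3 is a ring carbon, and it bears the isocyano group through N4. N4 carries a formal positive charge and is joined to C9 by a triple bond. C9 carries a formal negative charge and stands at the end of the group, bonded to N4 alone.

The step drawn here, read from left to right, is a rearrangement of an isocyanide to a nitrile.

What does the rest of the reactant `[C-:9]#[N+:4][c:3]1ccc(-c2cccc(C(F)(F)F)c2)cc1` hold? The molecule has two benzene rings, joined by a single carbon-carbon bond. Each of these rings has six carbon atoms. C3 belongs to one of them and stands para to the carbon of that link. Both ring neighbours of C3 bear hydrogen. The other ring carries a trifluoromethyl group, meta to the link. That group stands on a different ring from C3.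

Which bonds change between the labelled atoms? Two bonds are involved: C3-N4 breaks and C3-C9 forms. N4 and C9 are joined by a triple bond on both sides of the drawing, and the two rings, the trifluoromethyl group and the ring hydrogens appear unchanged on both sides. Reactant and product are isomers.

What is new in the product `[N:4]#[C:9][c:3]1ccc(-c2cccc(C(F)(F)F)c2)cc1`? The new bond C3-C9 ties the ring directly to carbon, and the group on that ring position is now a cyano group. C9 bears C3 and N4, N4 stands at the end of the group, and the formal charges of the reactant are gone.

Counted from the reactant at its lowest located minimum; in this class one molecule passes through the saddle point; all at B3LYP-D3(BJ)/def2-SVP in the gas phase, the geometries and harmonic frequencies too. The energy that vibrations keep at absolute zero, the zero-point energy, differs between starting point and saddle point: that difference is added. The barrier goes from 42.0 kcal/mol in electronic energy to 40.4 kcal/mol with zero-point energy: by -1.6 kcal/mol. Four in five of 192 counted reactions of the class show a correction from -1.8 kcal/mol to -1.6 kcal/mol, median -1.6 kcal/mol. For a further reaction of the class: its electronic barrier less 1.6 kcal/mol, margin 0.2 kcal/mol: enough in at least four of five counted reactions. Here: 40.4 kcal/mol with the median correction, 40.4 kcal/mol by the calculation: 0.0 kcal/mol apart, inside the margin.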